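`C[C:1]1=[C:9](c2ncco2)[C@@H:7]2CC[C@H:6]1[C:2]2=[O:5]`

How does this bridged ketone lose its carbon monoxide, and which bonds change on the way?

Take the groups as drawn. C1 carries a methyl group and C9 carries an oxazole ring, attached through the ring carbon that lies between its nitrogen and its oxygen; a double bond joins C1 and C9. C6 stands next to C1 and C7 next to C9, and each of those two carbons bears one hydrogen. Written out with its labels, the reaction is `C[C:1]1=[C:9](c2ncco2)[C@@H:7]2CC[C@H:6]1[C:2]2=[O:5]>>C[C:1]1=[CH:6]CC[CH:7]=[C:9]1c1ncco1.[C-:2]#[O+:5]`.

The step drawn here, read from left to right, is a cheletropic loss of carbon monoxide from a cyclic ketone to a diene.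

The reactant is a bicyclic ketone. A six-membered ring runs through C1, C9, C7, two methylene groups and C6, and the carbonyl carbon C2 bridges C6 and C7, with O5 double-bonded to C2. The two methylene groups link C6 and C7 on the other side of the ring and keep all their bonds.

Two bonds break: C7-C2 and C6-C2. These are the two links that tie the carbonyl unit to the ring. C7-C9 rises to a double bond, C1-C6 rises to a double bond, and C9-C1 drops to a single bond. C2 and O5 are set free as carbon monoxide, drawn with a triple bond between them, a negative formal charge on C2 and a positive one on O5. What is new in the other product is a six-membered ring with two double bonds, a cyclohexadiene, whose inner diene carbons C1 and C9 still carry the methyl group and the oxazole ring.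

B3LYP-D3(BJ)/def2-SVP, gas phase, for energies, geometries and harmonic frequencies alike; in this class one molecule passes through the saddle point, and both barriers count from the reactant at its lowest located minimum.

Vibrations keep half a quantum each even at absolute zero: the zero-point energy; its change on the way to the saddle point goes into the barrier.

36.4 kcal/mol in electronic energy, 33.9 kcal/mol with zero-point energy: a correction of -2.5 kcal/mol.

383 reactions of the class are counted: their median correction is -2.5 kcal/mol, and four of five run from -2.8 kcal/mol to -2.3 kcal/mol.

For a further reaction of the class: its electronic barrier less 2.5 kcal/mol, margin 0.3 kcal/mol: enough in at least four of five counted reactions.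

For this reaction the median correction gives 33.9 kcal/mol, the computed barrier 33.9 kcal/mol: a gap of 0.0 kcal/mol, inside the margin.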